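Let us start with what the board shows us. We have a four-membered ring in `CC[C@@:8]1(c2ncco2)[CH2:9][C:1](=O)[O:3]1`, and it holds one carbonyl group. Going round, C8 is bonded to O3 and to C9, C9 is the methylene next to the carbonyl carbon C1, and C1 closes back to O3. C8 also carries an ethyl group and, in this member, an oxazol-2-yl group. The other member, `CC[C@@:8]1(c2cc(F)cc(F)c2)[CH2:9][C:1](=O)[O:3]1`, has a 3,5-difluorophenyl group in that place, and nothing else differs. The one change therefore sits directly on a reacting atom. Two bonds break, C9-C8 and O3-C1, while C8-O3 rises to a double bond and C9-C1 rises to a double bond. The pieces that leave are the ketone `CCC(=O)c1ncco1` and ketene, `C=C=O`.

The forecaster reasoned that C8 would take on partial positive character as C9-C8 stretched. It reasoned that a group on C8 would raise the barrier if it pulled density away. The forecaster judged both groups to be electron-poor and asked which would be worse. The forecaster argued that the 3,5-difluorophenyl ring would withdraw only inductively through its two meta fluorines. That ring should still be able to donate a little into C8. The forecaster reasoned that the oxazol-2-yl carbon between the ring nitrogen and the ring oxygen would act as an acceptor. It expected the nitrogen lone pair to be unable to feed C8. The forecaster concluded that the 3,5-difluorophenyl member would have the lower barrier, and it guessed a size for the gap between the two.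

What follows is electronic energy at ωB97M-V/def2-TZVP on geometries from B3LYP-D3(BJ)/def2-SVP in the gas phase wherever nothing else is named, with each barrier counted from the reactant at its lowest located minimum. On the ordering of the two members, the blind forecast that the 3,5-difluorophenyl member would have the lower barrier holds: the barrier in electronic energy above the reactant at its lowest located minimum at ωB97M-V/def2-TZVP//B3LYP-D3(BJ)/def2-SVP in the gas phase for the 3,5-difluorophenyl member, 55.7 kcal/mol, is lower than that for the oxazol-2-yl member, 57.6 kcal/mol. The blind forecast of 2.0 kcal/mol for the gap by which the 3,5-difluorophenyl member would lie below the other, both barriers taken in electronic energy above the reactant at its lowest located minimum at ωB97M-V/def2-TZVP//B3LYP-D3(BJ)/def2-SVP in the gas phase, came out 0.1 kcal/mol too large, which counts as a hit. Read across the swap on C8, the barrier in electronic energy above the reactant at its lowest located minimum at ωB97M-V/def2-TZVP//B3LYP-D3(BJ)/def2-SVP in the gas phase of the oxazol-2-yl member lies 1.9 kcal/mol above that of the 3,5-difluorophenyl member.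

Now we go to the two saddle points and draw them side by side. The bond orders are of Wiberg's kind, in the IAO basis and the charges are IAO charges, at B3LYP-D3(BJ)/def2-SVP. The bond to ask about next is C9-C8, which joins the carbon bearing the group to the methylene, and we set it against O3-C1. Here C9-C8 is further along than O3-C1 at the transition state of the oxazol-2-yl member, and C9-C8 is further along than O3-C1 at the transition state of the 3,5-difluorophenyl member. The two members are about the same in the share of its change in bond order that C9-C8 has made, the share of its change in bond order that O3-C1 has made, the charge on C9 and the charge on C1, all at the transition state. Along the path, the transition state is central in both members.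

That leaves the two atoms that the ketone's carbonyl joins. With the oxazole ring in place we find C8 with a charge of 0.33 e at the transition state of the oxazol-2-yl member and O3 with a charge of -0.36 e. With the fluorinated ring in place we find C8 with a charge of 0.35 e at the transition state of the 3,5-difluorophenyl member and O3 with a charge of -0.38 e.

Let us look across to the separated products. There, the reaction energy in electronic energy between the separate, relaxed molecules of the two sides at ωB97M-V/def2-TZVP//B3LYP-D3(BJ)/def2-SVP in the gas phase for the 3,5-difluorophenyl member, 27.8 kcal/mol, is lower than that for the oxazol-2-yl member, 29.0 kcal/mol.

One more line goes on the board, for the barriers once more: the barrier in electronic energy above the reactant at its lowest located minimum at B3LYP-D3(BJ)/def2-SVP in the gas phase for the 3,5-difluorophenyl member, 49.1 kcal/mol, and that for the oxazol-2-yl member, 49.2 kcal/mol, are about the same.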